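`C[C@H:5]1[CH:6]=[C:7](c2c(F)c(F)c(F)c(F)c2F)[O:4]1>>C/[CH:5]=[CH:6]/[C:7](c1c(F)c(F)c(F)c(F)c1F)=[O:4]`

`C[Si](C)(C)C[C:7]1=[CH:6][C@H:5](C)[O:4]1>>C[Si](C)(C)C[C:7](/[CH:6]=[CH:5]/C)=[O:4]`

Taken from left to right as drawn, the one reaction is a four-electron ring opening of a 2H-oxete and so is the other.

The pentafluorophenyl member and the (trimethylsilyl)methyl member share their reacting atoms, O4, C5, C6 and C7, and a methyl group on C5. The left-hand side of each is a single molecule built on a four-membered ring of one oxygen and three carbons. In that ring O4-C5, C6-C5 and O4-C7 are drawn as single bonds and C7-C6 as a double bond, and C5 is a stereocentre. The right-hand side of each is a single open-chain ketone, with O4 as the carbonyl oxygen on C7 and a trans double bond between C5 and C6. O4-C5 breaks, which opens the ring, and no connection appears between atoms that were unconnected on the left. C6-C5 rises to a double bond, O4-C7 rises to a double bond, and C7-C6 drops to a single bond. The one group changed from one member to the other is the substituent on C7, an atom whose bonds change, and it sits there on both sides. On the left C7 is the ring carbon bonded to O4 and doubly bonded to C6; on the right it is the carbonyl carbon. In the pentafluorophenyl member a carbon of the six-membered ring is the atom bonded to C7, and the five fluorines stand on the other ring carbons. In the (trimethylsilyl)methyl member a methylene carbon is bonded to C7, and the silicon atom stands on that methylene carbon.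

The same structures, those optimised in the gas phase, are used in both media; both reaction energies are defined alike: the difference between the reactant and the product, each at its lowest located minimum, with the left-hand side subtracted; which member has the lower, that is the more negative, reaction energy is said only for differences above 1.0 kcal/mol; what is compared throughout is the electronic reaction energy at B3LYP-D3(BJ)/def2-SVP. In the gas phase the pentafluorophenyl member shows a reaction energy of -24.8 kcal/mol, the (trimethylsilyl)methyl member one of -28.2 kcal/mol; the difference comes to 3.4 kcal/mol, and the lower value belongs to the (trimethylsilyl)methyl member. In a conductor-like polarizable continuum model of toluene, -25.6 kcal/mol is computed as the reaction energy of the pentafluorophenyl member, -29.3 kcal/mol as that of the (trimethylsilyl)methyl member: a difference of 3.7 kcal/mol, and the (trimethylsilyl)methyl member lies lower. The difference, the (trimethylsilyl)methyl member's reaction energy less the pentafluorophenyl member's, is what a formal exchange would cost or give: the (trimethylsilyl)methyl member's reaction forwards together with the pentafluorophenyl member's backwards. On going from the gas phase to the conductor-like model of toluene the reaction energy of the pentafluorophenyl member shifts by -0.8 kcal/mol, the one of the (trimethylsilyl)methyl member by -1.1 kcal/mol; that takes the difference from -3.4 kcal/mol to -3.7 kcal/mol: a change of 0.3 kcal/mol. For 368 pairs from 264 reactions of the class, a pair's difference changes by a median of 0.3 kcal/mol, against 0.5 kcal/mol for a reaction energy alone, both as sizes; in eight pairs out of ten the change is 0.6 kcal/mol or less; a lower member can be named in the gas phase in 303 pairs: in the conductor-like model of toluene the same member is lower in 295, the other in none, and the call is too close in 8; this pair was itself counted. Looking ahead to the next pair of this class, the difference in the conductor-like model of toluene can be put equal to the one in the gas phase, a rule that is off by 0.6 kcal/mol or less eight times out of ten; the lower member stays the lower in 295 of 303 pairs that can be ranked; the 0.3 kcal/mol of a difference compares with 0.5 kcal/mol for a reaction energy on its own: larger, though not double; the 0.6 kcal/mol reflects how the differences scatter, not how accurate the continuum model is. This pair's own difference changes by 0.3 kcal/mol between the two settings, within the rule's 0.6 kcal/mol; the ranking is the same both times: the (trimethylsilyl)methyl member lies lower in the gas phase and in the conductor-like model of toluene.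

How often such an estimate holds was counted on some computed cases of the class; for further cases it may hold less often.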